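`COC(=O)C[S:2][O:3][CH2:1][C:6]#[C:9]C(F)(F)F`

Read from the structures as drawn, a trifluoromethyl group sits on C9 and a methoxycarbonylmethyl group sits on S2 in the step `COC(=O)C[S:2][O:3][CH2:1][C:6]#[C:9]C(F)(F)F>>COC(=O)C[S@@:2](=[O:3])[C:9](C(F)(F)F)=[C:6]=[CH2:1]`. The step drawn here, read from left to right, is a [2,3]-sigmatropic rearrangement of a propargylic sulfenate to an allenyl sulfoxide. In the reactant, S2 is a divalent sulfur, bonded to O3 and to the methylene carbon that links it to the ester group. O3 is bonded to C1, a methylene carbon, and C1 is bonded to C6. C6 carries no substituent beyond C1 and C9, and it is joined to C9 by a triple bond. The reacting atoms S2, O3, C1, C6 and C9 run in an open chain of five, with S2 at one end and C9 at the other. On the product side, the new bond is C9-S2, which joins the two ends of that chain, and C1-O3 is gone. O3 is now a terminal oxygen on S2, and C1 is a terminal methylene end. C6-C1 is single in the reactant and double in the product. C9-C6 is triple in the reactant and double in the product, which makes C6 the central carbon of the allene. O3-S2 is single in the reactant and double in the product. S2 is bonded to three atoms in the product and is drawn with one defined configuration. A reaction energy is the difference between the reactant and the product, each at its lowest located minimum; both levels are run on one set of geometries, from B3LYP-D3(BJ)/def2-SVP; the comparison is of electronic energies in the gas phase. The reaction energy of this step is -2.6 kcal/mol at M06-2X/def2-TZVP, -5.6 kcal/mol at ωB97M-V/def2-TZVP, a shift of -3.0 kcal/mol. Over 138 counted steps of this class, the shift has a median of -2.6 kcal/mol, eight of ten from -3.4 kcal/mol to -1.9 kcal/mol; this step, one of those counted, lies inside that span. As to a further step of the class, the class's rule gives that step's reaction energy at ωB97M-V/def2-TZVP as the one at M06-2X/def2-TZVP less 2.6 kcal/mol, usually to within 0.8 kcal/mol (how far that span reaches from its median); it is the shift's spread that the margin measures: how near either level comes to the true value is another matter. Worked on this step, -2.6 kcal/mol less 2.6 kcal/mol makes -5.2 kcal/mol, against -5.6 kcal/mol at ωB97M-V/def2-TZVP; the two values lie 0.4 kcal/mol apart, inside the margin; the rule aside, 3.0 kcal/mol separates the value at M06-2X/def2-TZVP from the value at ωB97M-V/def2-TZVP.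

How often such an estimate holds was counted on some computed cases of the class; for further cases it may hold less often.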